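What can be read off the drawing before any calculation? Take the diene `N#C[C:6]1=[CH:8]C[CH:4]=[CH:2]1`: a ring of five atoms in which C8 and C4 are the two ends of the diene, linked to each other through a methylene group. A cyano group sits on C6, and C6 is bonded to C8 and to C2. C2 and C4 carry only hydrogen. The partner is the alkyne `O=[N+]([O-])[C:9]#[C:1]C(F)(F)F`, with a nitro group on C9 and a trifluoromethyl group on C1.

The two ends of the diene differ, and the two ends of the alkyne differ. That leaves a fork with two ways of joining them. On the para path, drawn as `N#C[C:6]1=[CH:8]C[CH:4]=[CH:2]1.O=[N+]([O-])[C:9]#[C:1]C(F)(F)F>>N#C[C:6]1=[CH:2][C@@H:4]2C[C@H:8]1[C:1](C(F)(F)F)=[C:9]2[N+](=O)[O-]`, C8-C1 and C4-C9 form. On the meta path, drawn as `N#C[C:6]1=[CH:8]C[CH:4]=[CH:2]1.O=[N+]([O-])[C:9]#[C:1]C(F)(F)F>>N#C[C:6]1=[CH:2][C@@H:4]2C[C@H:8]1[C:9]([N+](=O)[O-])=[C:1]2C(F)(F)F`, C8-C9 and C4-C1 form. The rest of the drawn change is shared: C6-C2 rises to a double bond, C8-C6 and C2-C4 drop to a single bond, and the triple bond of the alkyne becomes a double bond. On both paths the reacting atoms form a ring of six atoms at the transition state.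

Which pairing has the better claim? The forecaster reasoned that the nitro group would pull density from the carbon beta to it, and that C1 would be the electrophilic site. The forecaster argued that the cyano group would drain density mainly from C8, and that C4 would be the more nucleophilic end. The forecaster judged that C4 should pair with C1 and C8 with C9, and that the para pairing would be a mismatch of the charge pattern. The forecaster expected that the meta path would have the lower barrier.

Energies are given in electronic energy at ωB97M-V/def2-TZVP//B3LYP-D3(BJ)/def2-SVP in the gas phase and a barrier is counted from the separated molecules, unless something else is named. As for the barriers, the blind forecast that the meta path would have the lower barrier does not hold: the barrier in electronic energy above the separated molecules at ωB97M-V/def2-TZVP//B3LYP-D3(BJ)/def2-SVP in the gas phase on the meta path, 6.7 kcal/mol, and that on the para path, 6.5 kcal/mol, are about the same.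

How much separates those two numbers? The barrier in electronic energy above the separated molecules at ωB97M-V/def2-TZVP//B3LYP-D3(BJ)/def2-SVP in the gas phase of the para path and that of the meta path lie 0.2 kcal/mol apart, which counts as about the same. The para path and the meta path lie too close to name a winner.

What do the two transition states look like, then? To ask that, a definition is needed: by bond order is meant the Wiberg bond order in the IAO basis, at B3LYP-D3(BJ)/def2-SVP. In the para structure, C8-C1 has made 29% of its change in bond order at the para transition state, and C4-C9 has made 20% of its change in bond order. The meta structure has its own pair: C8-C9 has made 24% of its change in bond order at the meta transition state, and C4-C1 has made 25% of its change in bond order. C4-C1 and C8-C9 are about equally far along at the meta transition state.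

Do the paths differ in the overall amount of bond making at the saddle point? The mean share of their change in bond order that the two forming bonds have made at the meta transition state, 24%, and that at the para transition state, 24%, are about the same. And how evenly do the two new bonds share that change within each path? The synchronicity at the meta transition state, 0.98, is larger than that at the para transition state, 0.82. Where on the path do these saddle points stand? The transition state is early in both paths.

Two checks remain. Do the products set the paths apart? The reaction energy in electronic energy between the separate, relaxed molecules of the two sides at ωB97M-V/def2-TZVP//B3LYP-D3(BJ)/def2-SVP in the gas phase on the meta path, -56.5 kcal/mol, and that on the para path, -56.9 kcal/mol, are about the same. And what do the barriers look like with the method that produced the geometries? The barrier in electronic energy above the separated molecules at B3LYP-D3(BJ)/def2-SVP in the gas phase on the meta path, 1.5 kcal/mol, and that on the para path, 1.0 kcal/mol, are about the same.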